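In `[BH3-:4][NH3+:8]` boron and nitrogen are joined directly: B4 bears a formal negative charge and three hydrogens, among them H4, and N8 bears a formal positive charge and three hydrogens, among them H8. In `[CH2:6]=[N:5]C1CCC1` the imine carbon C6 is a methylene end, and the imine nitrogen N5 is attached to a cyclobutane ring. The reaction as drawn is `[BH3-:4][NH3+:8].C1CC([N:5]=[CH2:6])C1>>[BH2:4][NH2:8].C1CC([NH:5][CH3:6])C1`. As drawn, from left to right, this step is a transfer of two hydrogens from an amine borane to an imine. H8 passes from N8 to N5: H8-N8 breaks and H8-N5 forms. H4 passes from B4 to C6: B4-H4 breaks and H4-C6 forms. C6-N5 drops to a single bond, and in `[CH3:6][NH:5]C1CCC1` N5 bears the former H8, a methyl group and the ring. In `[BH2:4][NH2:8]` B4 and N8 carry no formal charge. Every barrier here is an electronic energy at B3LYP-D3(BJ)/def2-SVP; the structures are the gas-phase ones throughout, and a solvent model is laid on them in single-point calculations; as its zero a barrier has the separated molecules. This step's barrier is 4.6 kcal/mol in the gas phase and 13.9 kcal/mol in a conductor-like polarizable continuum model of acetonitrile: the change of medium shifts the barrier by +9.3 kcal/mol. In the class as counted, 122 steps, the median shift of the barrier is +9.4 kcal/mol; eight of ten lie between +6.9 kcal/mol and +11.1 kcal/mol; this step belongs to those counted and lies within that span. Should a further step of the class come up, the class's rule gives that step's barrier in the conductor-like model of acetonitrile as the one in the gas phase plus 9.4 kcal/mol, in most cases within 2.5 kcal/mol, the farthest that the span runs from its median; the margin tells how well the one medium's barrier can stand in for the other's, nothing on the continuum model's accuracy. Taking this step as the case, 4.6 kcal/mol plus 9.4 kcal/mol is 14.0 kcal/mol, beside 13.9 kcal/mol computed in the conductor-like model of acetonitrile; the gap, 0.1 kcal/mol, lies inside the margin; had nothing been added, 9.3 kcal/mol would lie between the two.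

How often such an estimate holds was counted on some computed cases of the class; for further cases it may hold less often.

With the geometries unchanged, a better level, ωB97M-V/def2-TZVP, gives this step a gas-phase barrier of 12.6 kcal/mol.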